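Which groups sit on or next to the reacting atoms in `C[C@@H](Oc1ccccc1)[CH:4]=[O+:8][BH3-:7]>>C[C@@H](Oc1ccccc1)[CH2:4][O:8][BH2:7]`?

The step drawn here, read from left to right, is a hydride shift from boron to carbon in the Lewis adduct of a borane and a carbonyl compound.

C4 carries one hydrogen and a double bond to O8. Its remaining neighbour is a stereocentre, which bears a hydrogen, a methyl group and a phenoxy group, the oxygen of that phenoxy group being attached directly to the stereocentre. O8 carries B7 and has a formal positive charge. B7 holds H7 and two further hydrogens and has a formal negative charge. These two charges cancel, and the adduct as a whole is neutral.

Which bonds change between these atoms? H7-C4 forms and B7-H7 breaks, both in the same step. C4-O8 drops to a single bond.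

What does the product look like as drawn? C4 is now a methylene carbon: it bears two hydrogens, the former H7 among them, and stands between O8 and the stereocentre. O8 has two single bonds, one to C4 and one to B7. B7 holds two hydrogens and is three-coordinate. Both O8 and B7 are formally neutral.

One level serves throughout, B3LYP-D3(BJ)/def2-SVP, and the energies are electronic; the zero of every barrier is the reactant at its lowest located minimum; no structure was relaxed in a solvent model: each such model acts on the gas-phase geometries as they are.

This step has a barrier of 15.1 kcal/mol in the gas phase and one of 16.9 kcal/mol in a conductor-like polarizable continuum model of toluene; that makes a shift of +1.8 kcal/mol.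

With 257 steps of this class counted, the barrier shifts by a median of +1.5 kcal/mol, in eight of ten steps by +1.1 kcal/mol to +1.9 kcal/mol; this step, itself counted, lies within that span.

Where a further step of this class comes in, add 1.5 kcal/mol to the value in the gas phase, and the result estimates that step's barrier in the conductor-like model of toluene, the margin being 0.4 kcal/mol, the farthest that the span runs from its median; no error of a continuum model is in that margin, only the spread of the shift.

Taking this step as the case, 15.1 kcal/mol plus 1.5 kcal/mol is 16.6 kcal/mol, and the calculation in the conductor-like model of toluene has 16.9 kcal/mol, a distance of 0.3 kcal/mol, inside the margin; with nothing added the gap would be 1.8 kcal/mol.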